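The ether as drawn is `Fc1ccc(-[c:7]2[cH:9][cH:4][c:6]([O:11][CH2:2][CH:1]=[CH2:13])[cH:5][cH:3]2)cc1`. On oxygen O11 sits an allyl group: C2 is the methylene bound to O11, C1 is the middle carbon, and C13 is the terminal methylene of the double bond. O11 itself hangs on ring carbon C6. The neighbouring ring carbon C4 carries a hydrogen. C9 comes next around the ring, then C7, which carries the fluorophenyl group and sits across the ring from C6. On the other side of C6 stand C5 and C3, and these close the ring at C7.

The reaction as drawn is `Fc1ccc(-[c:7]2[cH:9][cH:4][c:6]([O:11][CH2:2][CH:1]=[CH2:13])[cH:5][cH:3]2)cc1>>Fc1ccc([C:7]2=[CH:9][C@@H:4]([CH2:13][CH:1]=[CH2:2])[C:6](=[O:11])[CH:5]=[CH:3]2)cc1`. C4-C13 forms and O11-C2 breaks. The allyl group moves from oxygen to C4 with its ends swapped: C13, once the terminal carbon, is now bound to the ring, and C2 is the new terminal methylene. C2-C1 rises to a double bond and C1-C13 drops to a single bond. In the ring, C6-O11 rises to a double bond, giving a ketone, while C4-C6 and C4-C9 drop to single bonds and C9-C7 rises to a double bond. C4 now carries its hydrogen and the allyl group.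

Two paths start from this one ether, and they make and break the same bonds. They go by two names, chair and boat. At the saddle point, the six atoms of the ring in which the bonds form and break lie roughly as in the chair form of cyclohexane on the one path and roughly as in its boat form on the other.

From the structures the forecaster reasoned that the chair would keep the two fragments staggered. It reasoned that the boat would eclipse them and bring C1 over the ring face. The forecaster thought that the rigid ring would damp this difference without erasing it. The forecaster assumed that the fluorophenyl group on C7 would affect both transition states alike. The forecaster expected that the chair transition state would lie below the boat one, and it guessed a size for the gap.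

Unless something else is named, an energy here is an electronic energy at ωB97M-V/def2-TZVP on geometries from B3LYP-D3(BJ)/def2-SVP in the gas phase, and a barrier is counted from the reactant at its lowest located minimum. On the order of the two barriers, the blind forecast that the chair path would have the lower barrier holds: the barrier in electronic energy above the reactant at its lowest located minimum at ωB97M-V/def2-TZVP//B3LYP-D3(BJ)/def2-SVP in the gas phase on the boat path, 45.5 kcal/mol, is higher than that on the chair path, 40.5 kcal/mol. The blind forecast of 5.0 kcal/mol for the gap by which the chair path would lie below the other, both barriers taken in electronic energy above the reactant at its lowest located minimum at ωB97M-V/def2-TZVP//B3LYP-D3(BJ)/def2-SVP in the gas phase, came out exactly right, which counts as a hit.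

Read as a comparison of the two paths, the chair path is favoured over the boat path, of the paths computed, and the barrier in electronic energy above the reactant at its lowest located minimum at ωB97M-V/def2-TZVP//B3LYP-D3(BJ)/def2-SVP in the gas phase of the boat path lies 5.0 kcal/mol above that of the chair path. The geometry calculation carries a pair of barriers too, and the barrier in electronic energy above the reactant at its lowest located minimum at B3LYP-D3(BJ)/def2-SVP in the gas phase on the chair path, 34.5 kcal/mol, is lower than that on the boat path, 38.2 kcal/mol. Both paths end at the same molecule, `C=CC[C@@H]1C=C(c2ccc(F)cc2)C=CC1=O`, and the energy of that end point comes next: the reaction energy in electronic energy between the separate, relaxed molecules of the two sides at ωB97M-V/def2-TZVP//B3LYP-D3(BJ)/def2-SVP in the gas phase on the chair path, 9.8 kcal/mol, and that on the boat path, 9.8 kcal/mol, are about the same.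

What do the two saddle points look like? For the progress of the bonds, the bond orders are of Wiberg's kind, in the IAO basis, at B3LYP-D3(BJ)/def2-SVP. On the chair path the optimised structure has C4-C13 at 2.21 Å and O11-C2 at 2.15 Å at the chair transition state. Of these two, O11-C2 is further along than C4-C13 at the chair transition state. The other path shows C4-C13 at 2.28 Å and O11-C2 at 2.24 Å at the boat transition state. At the boat transition state, O11-C2 is further along than C4-C13. On position along the path, the transition state is central in both paths. The mean share of their change in bond order that the two forming and breaking bonds have made at the chair transition state, 55%, and that at the boat transition state, 56%, are about the same. For the balance between the two bonds, the synchronicity at the boat transition state, 0.64, is smaller than that at the chair transition state, 0.71.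

And the O11-C2 distance at the transition state, does it go along with the barrier?

In this pair the lower barrier in electronic energy above the reactant at its lowest located minimum at ωB97M-V/def2-TZVP//B3LYP-D3(BJ)/def2-SVP in the gas phase goes with the shorter O11-C2 distance at the transition state.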